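A careful reader asks first what the forecaster had to go on. It had the structures, the bonds that change, the level and the medium, and it had no number from the calculation. Whatever it concluded had to come from the drawing alone. The step as drawn is `CC(=O)O[C:9]1=[CH:6][CH2:4]N(C(C)=O)[CH2:7]1>>CC(=O)O[c:9]1[cH:6][cH:4]n(C(C)=O)[cH:7]1.[H][H]`. The step drawn here, read from left to right, is a loss of dihydrogen from a five-membered ring (a 1,4-elimination across the ring).

What does that drawing settle? The ring holds four carbons and one nitrogen. The nitrogen carries the acetyl group and is bonded to C4 and C7. C9 carries the acetoxy group and is drawn double to C6. H4 stands on C4 and H7 stands on C7, and each of these two carbons keeps a second hydrogen. The two named hydrogens leave the ring as one molecule: H4-C4 and C7-H7 break, and H4-H7 forms. The drawing settles which bonds change. It leaves open what the change costs and what the saddle point looks like.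

What cost would a reader of these structures assign? The forecaster reasoned that H4-C4 and C7-H7 are strong and must be stretched before H4-H7 forms enough to compensate. It reasoned that the gain from the new ring comes only once both carbons have rehybridised. The forecaster inferred its figure for the barrier from that cost. The forecaster pictured a cyclic transition state. It expected H4-C4 to be stretched and H4-H7 to remain longer than in free dihydrogen. The forecaster argued that a favourable product side would keep the transition state from leaning strongly toward the product. It argued that the difficulty of the hydrogen transfer would keep the transition state from being early as well. It concluded that the saddle point should be central.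

Now to the height of the climb, where a convention has to be fixed. The setting, unless another is named: electronic energy with zero-point energy, ωB97X-D/def2-TZVP//B3LYP-D3(BJ)/def2-SVP, the gas phase, with a barrier measured from the reactant at its lowest located minimum. How much does the answer depend on the functional and the basis set? With the saddle point and the minima on both sides kept as optimised at B3LYP-D3(BJ)/def2-SVP, the barrier in electronic energy with zero-point energy above the reactant at its lowest located minimum in the gas phase comes to 54.2 kcal/mol at B3LYP-D3(BJ)/def2-SVP, 58.7 kcal/mol at M06-2X/def2-TZVP, 54.1 kcal/mol at PBE0-D3(BJ)/def2-TZVP, 59.4 kcal/mol at ωB97X-D/6-311+G(d,p) and 59.0 kcal/mol at ωB97X-D/def2-TZVP. The blind forecast of 41.0 kcal/mol for the barrier in electronic energy with zero-point energy above the reactant at its lowest located minimum at ωB97X-D/def2-TZVP//B3LYP-D3(BJ)/def2-SVP in the gas phase lies 18.0 kcal/mol under the calculated value. The other end of the step comes with a reaction energy of 11.5 kcal/mol at ωB97X-D/def2-TZVP//B3LYP-D3(BJ)/def2-SVP in the gas phase, in electronic energy with zero-point energy, between the separate, relaxed molecules of the two sides. At this level and by this measure the step is uphill, so the forecaster's expectation of a favourable product side does not hold. Does a surrounding continuum alter the picture of the climb? At B3LYP-D3(BJ)/def2-SVP, in electronic energy, a conductor-like polarizable continuum model of acetonitrile in place of the gas phase raises the barrier, counted from the reactant at its lowest located minimum, by 1.3 kcal/mol. For the other medium, at B3LYP-D3(BJ)/def2-SVP, in electronic energy, a conductor-like polarizable continuum model of toluene in place of the gas phase moves the barrier, counted from the reactant at its lowest located minimum, by 0.7 kcal/mol: the two values count as about the same.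

What has to be known next is the geometry of the saddle point, one distance at a time. On the C4 side of the ring, the reactant has H4-C4 at 1.11 Å at the reactant end of the path, and the saddle point has H4-C4 at 1.50 Å at the transition state. The forecast of 1.45 Å for H4-C4 is 0.05 Å shorter than the calculated value and counts as a hit. The C7 side shows C7-H7 at 1.10 Å at the reactant end of the path and then C7-H7 at 1.52 Å at the transition state. H4-C4 at the transition state, 1.50 Å, and C7-H7, 1.52 Å, are about the same. Between the two departing hydrogens, dihydrogen ends the path with H4-H7 at 0.76 Å at the product end of the path, and the saddle point has H4-H7 at 1.09 Å at the transition state. The forecast of 1.00 Å for H4-H7 is 0.09 Å shorter than the calculated value and counts as a hit.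

Distances leave the electrons unaccounted for, and two definitions are needed here. Bond orders are Wiberg bond orders in the IAO basis and charges are IAO charges, at B3LYP-D3(BJ)/def2-SVP. Where do the charges on the departing hydrogens stand? The calculation has H4 with a charge of 0.14 e at the reactant end of the path and H4 with a charge of -0.01 e at the transition state. Its partner shows H7 with a charge of 0.14 e at the reactant end of the path and H7 with a charge of 0.00 e at the transition state. On the carbon side there are C4 with a charge of -0.13 e at the reactant end of the path and C4 with a charge of -0.07 e at the transition state. Across the ring stand C7 with a charge of -0.15 e at the reactant end of the path and C7 with a charge of -0.12 e at the transition state.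

How far has each bond come? The saddle point carries an H4-H7 bond order of 0.41, an H4-C4 bond order of 0.48 and a C7-H7 bond order of 0.47. Inside the ring it carries a C6-C9 bond order of 1.56, a C4-C6 bond order of 1.24 and a C9-C7 bond order of 1.20. Do the changes come in separate stretches of the path? Along the path the bonds change in one stage. C7-H7 and H4-C4 are about equally far along at the transition state. As percentages, H4-H7 stands at 41% of its change in bond order at the transition state. Likewise, H4-C4 stands at 48% of its change in bond order, and C7-H7 stands at 49% of its change in bond order. On average the three forming and breaking bonds stand at 46% of their change in bond order. The blind forecast that the transition state would be central holds: the saddle point is central.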